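`c1c(ccc(c1)N[C:2](=[S:1])[N:8]1[CH2:6][CH2:4][CH2:3][CH2:7][CH2:5]1)-c1oc(nn1)S`

Both sides of this step carry the same bonds and the same groups: a thiol on the oxadiazole ring, a benzene ring joining that oxadiazole at one corner and a thiourea nitrogen at the opposite corner, the thiocarbonyl carbon C2 with its sulfur S1, and a piperidine ring attached through its nitrogen N8. Start and end share one drawing: `c1c(ccc(c1)N[C:2](=[S:1])[N:8]1[CH2:6][CH2:4][CH2:3][CH2:7][CH2:5]1)-c1oc(nn1)S` The part that moves is the ring itself, C5-C7-C3-C4-C6-N8, whose nitrogen N8 is bonded to C2 and whose carbons C5 and C6 flank that nitrogen. The step is a piperidine ring moving out of its chair. The benzene ring and the oxadiazole hang off the other side of C2, through the nitrogen that bears one hydrogen. A neural network potential named OrbMol v2 provided energies and structures.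

The forecaster looked first at N8, reasoning that its lone pair would delocalise strongly into the C2-S1 bond, leaving N8 nearly planar and giving C2-N8 substantial double-bond character. That thiourea unit would stay coplanar with C5 and C6 throughout the motion, the forecaster thought, and the flattened corner at N8 would carry fewer eclipsing hydrogens, making the twist-boat and the road to it a little cheaper than in the all-carbon ring. The main cost was still placed in the carbon segment C5-C7-C3-C4-C6, whose torsions had to pass through near-eclipsing arrangements in a half-chair-like region. The sulfur and the hydrogen-bearing side of the thiourea were seen crowding the equatorial hydrogens on C5 and C6, a strain that ring twisting could ease a little, again helping the twist-boat. The distant aryl oxadiazole thiol was judged to do nothing beyond minor electronic tuning of the conjugation. Twisting might also weaken the overlap of the nitrogen lone pair, the forecaster allowed, offsetting part of that relief. On that reasoning the forecaster placed the end point somewhat below the cyclohexane gap and let the carbon torsions set the barrier.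

Here is what the calculation gave. The potential was built to copy ωB97M-V in def2-TZVPD. The two minima are a chair and a twist-boat. Values are gas-phase electronic energy, measured from the first minimum. The computation finds a climb of 9.8 kcal/mol to the saddle point. The barrier belongs to a single starting conformer. For the barrier the guess, 9.8 kcal/mol, equals what was computed. The end lies 3.1 kcal/mol above the start, and the ring faces a barrier of 6.7 kcal/mol for the way back. The guess for end minus start, 4.4 kcal/mol, lay 1.3 kcal/mol too high. The twist about C2-N8 (zero when flat) is about 25° at the top of the barrier. The ring's puckering amplitude reads 0.57 Å at the top of the barrier, against 0.57 Å in the chair and 0.78 Å in the twist-boat. This is the first leg of a ring inversion; the way on to the other chair was not computed.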